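`[CH:4]#[N+:9][NH-:5].CC(=O)OC[C:8]1=[CH:7]CCCC1>>CC(=O)OC[C@:8]12CCCC[C@H:7]1[CH:4]=[N:9][NH:5]2`

`[CH:4]#[N+:9][NH-:5].C1CC[C:8](C2OCCO2)=[CH:7]C1>>C1CC[C@:8]2(C3OCCO3)[NH:5][N:9]=[CH:4][C@@H:7]2C1`

As drawn, from left to right, either reaction is a 1,3-dipolar cycloaddition of a nitrile imine to an alkene.

Same in both: the nitrile imine partner, with C4 triple-bonded to N9, N9 single-bonded to N5, a formal plus on N9 and a formal minus on N5. C4 and N5 each carry one hydrogen. Same too: the core of the alkene partner, a six-membered carbon ring with the double bond C7-C8, where C7 carries a hydrogen and C8 carries the group. Two bonds form in each reaction, C4-C7 and N5-C8, and none breaks as drawn. C7-C8 drops to a single bond. C4-N9 is a double bond in the product. The changed group stands on C8, a reacting atom that takes on the new bond to N5. In the acetoxymethyl member it is a methylene carbon joined to the oxygen of an acetate ester. In the 1,3-dioxolan-2-yl member it is a five-membered ring of two oxygens and three carbons, linked to C8 through the carbon between the two oxygens. Each product is a bicycle: a new five-membered ring of C4, N9, N5, C8 and C7, fused along C7-C8 to the six-membered carbon ring, with the hydrogen still on N5 and the group on C8.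

Either member's barrier starts from the separated molecules; all barriers here are electronic energies in the gas phase; one set of geometries, from B3LYP-D3(BJ)/def2-SVP, serves both levels; which barrier is the lower is said only for gaps over 1.0 kcal/mol.

At B3LYP/def2-SVP the calculation gives 13.5 kcal/mol for the acetoxymethyl member and 13.5 kcal/mol for the 1,3-dioxolan-2-yl member: the two are the same to the tenth, too close to call.

At B3LYP-D3(BJ)/def2-SVP, the acetoxymethyl member has a barrier of 4.0 kcal/mol and the 1,3-dioxolan-2-yl member one of 5.2 kcal/mol, a gap of 1.2 kcal/mol with the acetoxymethyl member as the lower.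

Between B3LYP/def2-SVP and B3LYP-D3(BJ)/def2-SVP the two barriers move by -9.5 kcal/mol (the acetoxymethyl member) and -8.3 kcal/mol (the 1,3-dioxolan-2-yl member); the gap, the 1,3-dioxolan-2-yl member's barrier less the acetoxymethyl member's, goes from 0.0 kcal/mol to +1.2 kcal/mol: a move of 1.2 kcal/mol.

Taking the counted pairs of the class together, 51 pairs of 66 reactions, by size, the median move is 7.3 kcal/mol for a barrier and 0.4 kcal/mol for a gap, and eight gaps of ten move by 0.9 kcal/mol or less; of the 36 pairs with a called gap at B3LYP/def2-SVP the order is the same at B3LYP-D3(BJ)/def2-SVP for 31, the other way round for none and too close to call for 5; the class's count takes in this pair too.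

For a further pair of this class, the estimate of the gap at B3LYP-D3(BJ)/def2-SVP is the gap at B3LYP/def2-SVP, to within 0.9 kcal/mol in eight cases of ten; the barriers themselves move at least twice as far: 7.3 kcal/mol in the median against 0.4 kcal/mol; these numbers leave aside how near either level comes to the truth.

Worked on this pair: a move of 1.2 kcal/mol, beyond the allowance of 0.9 kcal/mol; too close to call at B3LYP/def2-SVP, the pair's order is called at B3LYP-D3(BJ)/def2-SVP: the acetoxymethyl member has the lower barrier.

How often such an estimate holds was counted on some computed cases of the class; for further cases it may hold less often.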